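The question is how high the barrier of this step stands when it is counted in each kind of energy. The step as drawn is `CC(=O)c1ccc([C:5]#[C:3][CH2:9][O:2][S@@:1](C)=O)cc1>>CC(=O)c1ccc([C:5](=[C:3]=[CH2:9])[S@:1](C)(=O)=[O:2])cc1`. S1 carries a methyl group and a doubly bonded oxygen and is joined to O2, which sits on the methylene carbon C9. C9 is bonded to the alkyne carbon C3, and C3 is triply bonded to C5, which bears the para-acetylphenyl ring. On the product side C5-S1 forms and C9-O2 breaks. C3-C9 rises to a double bond, O2-S1 rises to a double bond, and C5-C3 drops to a double bond. As drawn, from left to right, this step is a [2,3] rearrangement of a propargyl sulfinate to an allenyl sulfone. At the transition state the reacting atoms form a ring of five atoms.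

From the structures one would expect a clear driving force from the gain of a second strong sulfur-oxygen double bond and a new sulfur-carbon bond. The forecaster judged that the passage from alkyne to allene would cost little. The forecaster concluded that the step should run clearly downhill. The forecaster pictured a compact cyclic transition state with little separation of charge. The forecaster reasoned that the para-acetylphenyl ring should accept the partial negative charge gathering on C5. That help should lower the barrier somewhat.

Energies now enter the answer. Unless something else is named, an energy here is an electronic energy at ωB97M-V/def2-TZVP on geometries from B3LYP-D3(BJ)/def2-SVP in the gas phase, and a barrier is counted from the reactant at its lowest located minimum. The calculation finds a 27.1 kcal/mol barrier in electronic energy above the reactant at its lowest located minimum at ωB97M-V/def2-TZVP//B3LYP-D3(BJ)/def2-SVP in the gas phase. The blind forecast of 24.0 kcal/mol for the barrier in electronic energy above the reactant at its lowest located minimum at ωB97M-V/def2-TZVP//B3LYP-D3(BJ)/def2-SVP in the gas phase came out 3.1 kcal/mol too low.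

Zero-point energy is the vibrational energy that a molecule keeps even in its lowest state. With that term included, the saddle point stands at a 26.3 kcal/mol barrier in electronic energy with zero-point energy above the reactant at its lowest located minimum at ωB97M-V/def2-TZVP//B3LYP-D3(BJ)/def2-SVP in the gas phase. Enthalpy comes next, with a 25.7 kcal/mol barrier in enthalpy above the reactant at its lowest located minimum at ωB97M-V/def2-TZVP//B3LYP-D3(BJ)/def2-SVP in the gas phase. Going from electronic energy to enthalpy at B3LYP-D3(BJ)/def2-SVP in the gas phase lowers the barrier, counted from the reactant at its lowest located minimum, by 1.4 kcal/mol. In free energy the calculation has a 28.0 kcal/mol barrier in free energy (harmonic, 1 atm) above the reactant at its lowest located minimum at ωB97M-V/def2-TZVP//B3LYP-D3(BJ)/def2-SVP in the gas phase. The treatment of the low modes brings a 27.2 kcal/mol barrier in free energy (low modes after Grimme, 1 atm) above the reactant at its lowest located minimum at ωB97M-V/def2-TZVP//B3LYP-D3(BJ)/def2-SVP in the gas phase. Changing the standard state gives a 28.0 kcal/mol barrier in free energy (harmonic, 1 M) above the reactant at its lowest located minimum at ωB97M-V/def2-TZVP//B3LYP-D3(BJ)/def2-SVP in the gas phase. For the Grimme treatment, that standard state brings a 27.2 kcal/mol barrier in free energy (low modes after Grimme, 1 M) above the reactant at its lowest located minimum at ωB97M-V/def2-TZVP//B3LYP-D3(BJ)/def2-SVP in the gas phase.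

What remains is where the step leads. The path ends on a reaction energy in electronic energy between the minima at the two ends of the path at ωB97M-V/def2-TZVP//B3LYP-D3(BJ)/def2-SVP in the gas phase that comes to -12.0 kcal/mol. The geometry method itself has a reaction energy in electronic energy between the minima at the two ends of the path at B3LYP-D3(BJ)/def2-SVP in the gas phase that comes to 1.7 kcal/mol. The separate molecules show a reaction energy in electronic energy between the separate, relaxed molecules of the two sides at ωB97M-V/def2-TZVP//B3LYP-D3(BJ)/def2-SVP in the gas phase that comes to -12.0 kcal/mol. The blind forecast of -26.0 kcal/mol for the reaction energy in electronic energy between the separate, relaxed molecules of the two sides at ωB97M-V/def2-TZVP//B3LYP-D3(BJ)/def2-SVP in the gas phase came out 14.0 kcal/mol too low.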